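I start with what is drawn. One molecule is `[N-:6]=[N+:5]=[O:4]`, three atoms in a row, with N6 at one end carrying the negative formal charge, N5 in the middle carrying the positive one, and O4 at the other end. The other molecule is `O=C1C=CC(=O)N1C[CH:8]=[CH2:1]`. Its reacting atoms are C8 and C1, the two carbons of a terminal alkene. C1 is the methylene end. C8 carries one hydrogen and a methylene group, and that methylene group leads to the nitrogen of a five-membered imide ring with two carbonyl groups and an alkene of its own. That ring alkene stays as it is.

Now the product, `O=C1C=CC(=O)N1C[C@@H:8]1[N:6]=[N:5][O:4][CH2:1]1`. O4-C1 forms. N6-C8 forms. C1-C8 drops to a single bond, and so does N5-O4. The two ends of the three-atom molecule have each found one alkene carbon. At the saddle point the reacting atoms form a ring of five atoms: C1, C8, N6, N5, O4. C8 becomes a stereocentre in the product.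

I need energies next, and a convention for them. I fix it once: unless something else is named, an energy here is an electronic energy at B3LYP-D3(BJ)/def2-SVP in the gas phase, and a barrier is counted from the separated molecules. The saddle point and the minima on both sides were optimised at that level, and every other level is a single point on those structures.

My questions. How high is the barrier at the geometry's own level? What does each of the other levels do to it? What is the share of the dispersion term?

I take the shifts in order, beginning with the dispersion term: at B3LYP-D3(BJ)/def2-SVP, in electronic energy, the D3(BJ) dispersion term lowers the barrier, counted from the separated molecules, by 5.6 kcal/mol. Next I keep that term and exchange the basis set: in electronic energy in the gas phase, the change from B3LYP-D3(BJ)/def2-SVP to B3LYP-D3(BJ)/6-31G(d)//B3LYP-D3(BJ)/def2-SVP lowers the barrier, counted from the separated molecules, by 2.6 kcal/mol. Then the two remaining levels. For one of them, in electronic energy in the gas phase, the change from B3LYP-D3(BJ)/def2-SVP to M06-2X/6-311+G(d,p)//B3LYP-D3(BJ)/def2-SVP raises the barrier, counted from the separated molecules, by 4.5 kcal/mol. For the other, in electronic energy in the gas phase, the change from B3LYP-D3(BJ)/def2-SVP to M06-2X/def2-TZVP//B3LYP-D3(BJ)/def2-SVP raises the barrier, counted from the separated molecules, by 8.2 kcal/mol.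

Now the barriers themselves, level by level in that order: keeping the structures of the saddle point and of the minima on both sides as B3LYP-D3(BJ)/def2-SVP gave them, the barrier in electronic energy above the separated molecules in the gas phase is 23.5 kcal/mol at B3LYP-D3(BJ)/def2-SVP, 29.1 kcal/mol at B3LYP/def2-SVP, 20.8 kcal/mol at B3LYP-D3(BJ)/6-31G(d), 28.0 kcal/mol at M06-2X/6-311+G(d,p) and 31.7 kcal/mol at M06-2X/def2-TZVP.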